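Methanol, `CO`, has a hydroxyl group and three hydrogens on its single carbon, and no other group stands next to its reacting atoms. The imine `C/N=C/c1ccc(F)cc1` has a methyl group on its nitrogen, and its imine carbon bears one hydrogen and a para-fluorophenyl ring. With labels on the reacting atoms, the reaction is `[CH3:9][OH:7].C/[N:4]=[CH:2]/c1ccc(F)cc1>>[CH2:9]=[O:7].C[NH:4][CH2:2]c1ccc(F)cc1`. The step drawn here, read from left to right, is an uncatalysed transfer of two hydrogens from an alcohol to an imine. In the alcohol, C9 is the carbon and O7 the oxygen. C9 holds H9 beside two further hydrogens that stay in place, and O7 holds H7 as its hydroxyl hydrogen. In the imine, a double bond joins C2 to N4; N4 carries the methyl group, and C2 carries the aryl ring and its own hydrogen. The fluorine stands para to C2 on that ring. The two hydrogens that move end on different atoms of the imine: H9 on the carbon, H7 on the nitrogen. On the carbon side, H9-C9 breaks and H9-C2 forms. On the oxygen and nitrogen side, O7-H7 breaks and H7-N4 forms. Between the heavy atoms, C9-O7 rises to a double bond and C2-N4 drops to a single bond. The methyl group, the aryl ring and the fluorine keep their bonds as drawn. One product is formaldehyde, `[CH2:9]=[O:7]`, with its new carbon-oxygen double bond. The other is the secondary amine `C[NH:4][CH2:2]c1ccc(F)cc1`, in which C2 is a methylene carbon bearing the aryl ring and N4 bears the former H7 beside its methyl group. On geometries from B3LYP-D3(BJ)/def2-SVP throughout: electronic energies in the gas phase, with barriers from the separated molecules. 21.4 kcal/mol at B3LYP-D3(BJ)/def2-SVP, 31.5 kcal/mol at ωB97M-V/def2-TZVP: this step's barrier moves by +10.1 kcal/mol between the two. Eight of ten of the 92 steps of its class computed alike show a move between +10.2 kcal/mol and +11.9 kcal/mol, with a median of +10.8 kcal/mol: this step lies under the lower end of that span. A next step of this class computed alike: its barrier at B3LYP-D3(BJ)/def2-SVP plus the class's median, give or take 1.1 kcal/mol, is what to expect at ωB97M-V/def2-TZVP: it held in eight of ten or more of these steps. On this step itself 21.4 kcal/mol with the median added gives 32.2 kcal/mol, 0.7 kcal/mol from the 31.5 kcal/mol at ωB97M-V/def2-TZVP: within that allowance; the allowance is the longer of the span's two sides, so a step beyond the span's nearer end can still lie within the allowance; with nothing added the two barriers lie 10.1 kcal/mol apart; this step is one of the 92 steps counted.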